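What can be read off the structures before any number is trusted? The reaction as drawn is `CS(=O)(=O)[N:5]=[N+:6]=[N-:3].CC(C)(C)OC[C:9]#[CH:8]>>CC(C)(C)OC[c:9]1[n:5](S(C)(=O)=O)[n:6][n:3][cH:8]1`. The second member swaps the alkyne for `[CH:8]#[C:9]Cc1ccc(C)cc1` and ends at `Cc1ccc(C[c:9]2[cH:8][n:3][n:6][n:5]2S(C)(=O)=O)cc1`. In each member N5, the azide nitrogen carrying the methylsulfonyl group, must bond to C9, and the terminal nitrogen N3 must bond to C8. C9 bears a methylene group and C8 bears hydrogen. The product of each member holds a ring of five atoms.

Where, then, is the change? It hangs on that methylene: a tert-butoxy group in one member, a 4-methylphenyl group in the other. The varied group stands one atom removed from C9, and it touches no atom that gains a bond.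

What should such a remote change do? The forecaster reasoned that the ether oxygen would pull electron density out of the triple bond. It expected this to leave the alkyne less able to donate into the electron-poor azide. It expected the tert-butyl group to sit close to the path of N5 and its sulfonyl group towards C9. The aryl ring was expected to be roughly neutral to mildly donating. The forecaster judged that both effects would point the same way and would be small. It expected the 4-methylphenyl member to have the lower barrier, and it guessed a size for the gap.

What follows is electronic energy at ωB97M-V/def2-TZVP on geometries from B3LYP-D3(BJ)/def2-SVP in the gas phase wherever nothing else is named, with each barrier counted from the complex of the two partners. On direction, the blind forecast that the 4-methylphenyl member would have the lower barrier holds: the barrier in electronic energy above the complex of the two partners at ωB97M-V/def2-TZVP//B3LYP-D3(BJ)/def2-SVP in the gas phase for the 4-methylphenyl member, 23.1 kcal/mol, is lower than that for the tert-butoxy member, 24.4 kcal/mol. The blind forecast of 1.2 kcal/mol for the gap by which the 4-methylphenyl member would lie below the other, both barriers taken in electronic energy above the complex of the two partners at ωB97M-V/def2-TZVP//B3LYP-D3(BJ)/def2-SVP in the gas phase, came out 0.1 kcal/mol too small, which counts as a hit. In the calculation, the barrier in electronic energy above the complex of the two partners at ωB97M-V/def2-TZVP//B3LYP-D3(BJ)/def2-SVP in the gas phase of the 4-methylphenyl member lies 1.3 kcal/mol below that of the tert-butoxy member.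

How far does that gap hang on the method? The tert-butoxy member shows a barrier of 19.0 kcal/mol in electronic energy above the complex of the two partners at B3LYP-D3(BJ)/def2-SVP in the gas phase for the tert-butoxy member. The 4-methylphenyl member shows a barrier of 18.9 kcal/mol in electronic energy above the complex of the two partners at B3LYP-D3(BJ)/def2-SVP in the gas phase for the 4-methylphenyl member.

What has to be known next is how each saddle point is built. The varied group hangs off the methylene on C9. The bond to ask about now is N5-C9. A yardstick for progress comes in here: bond orders are Wiberg bond orders in the IAO basis, at B3LYP-D3(BJ)/def2-SVP. The two members are about the same in the N5-C9 distance, the mean share of their change in bond order that the two forming bonds have made and the synchronicity, all at the transition state.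

That leaves N3-C8, and how it stands beside N5-C9 within each member. N3-C8 at the transition state of the tert-butoxy member, 2.04 Å, is shorter than N5-C9, 2.26 Å. N3-C8 at the transition state of the 4-methylphenyl member, 2.11 Å, is shorter than N5-C9, 2.24 Å. Across the pair, N3-C8 at the transition state of the tert-butoxy member, 2.04 Å, is shorter than that bond at the transition state of the 4-methylphenyl member, 2.11 Å.

How far along the path do these saddle points lie? The transition state is early in both members. And where does each path end? The reaction energy in electronic energy between the minima at the two ends of the path at ωB97M-V/def2-TZVP//B3LYP-D3(BJ)/def2-SVP in the gas phase for the 4-methylphenyl member, -60.4 kcal/mol, is lower than that for the tert-butoxy member, -56.6 kcal/mol.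

Does the N3-C8 distance at the transition state go along with the barrier in this pair?

In this pair the lower barrier in electronic energy above the complex of the two partners at ωB97M-V/def2-TZVP//B3LYP-D3(BJ)/def2-SVP in the gas phase goes with the longer N3-C8 distance at the transition state.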